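How much of a new ring bond is actually present at the top of the climb when a chain of five atoms closes on itself? Let us work that out for one molecule. Here is the step as drawn: `c1ccc([C:4]#[N+:3][N-:9][C:2](c2ccoc2)=[O:6])cc1>>c1ccc(-[c:4]2[o:6][c:2](-c3ccoc3)[n:9][n:3]2)cc1`.

The step drawn here, read from left to right, is a ring closure of an N-acyl nitrile imine to a 1,3,4-oxadiazole.

Start by reading the left side atom by atom. A phenyl ring sits on C4, and C4 is joined by a triple bond to N3, which carries the formal plus charge. N3 is joined to N9, which carries the formal minus charge. N9 is bonded to C2, and C2 holds the carbonyl oxygen O6 and a furan ring. Now the right side. Walk round the new ring: C4, O6, C2, N9, N3, then back to C4. That makes five ring atoms, and both formal charges are gone.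

What has to happen? One bond forms, C4-O6, and nothing in the drawing comes apart. The rest is a shift of bonds already there: C2-O6 drops to a single bond, N9-C2 rises to a double bond, and C4-N3, drawn triple on the left, ends up inside the ring.

You have three questions to carry along. How long is the gap between C4 and O6 at the transition state? How far have the neighbouring bonds moved by then? And what happens to the charge on the two atoms that meet?

One convention for what comes next: by bond order is meant the Wiberg bond order in the IAO basis, by charge the IAO charge, at B3LYP-D3(BJ)/def2-SVP.

Take the gap. The optimised saddle point has a single imaginary frequency of 195i cm-1, and its geometry shows C4-O6 at 2.31 Å at the transition state. Set that beside the finished ring, with C4-O6 at 1.36 Å at the product end of the path.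

How much bond is there at the saddle point? You find a C4-O6 bond order of 0.21 at the transition state, and C4-O6 stands at 16% of its change in bond order.

And the bonds around it? The same structure carries a C4-N3 bond order of 2.21, a C2-O6 bond order of 1.58 and an N9-C2 bond order of 1.20.

Now the charges. The path starts with a charge of 0.10 e on C4 at the reactant end of the path, beside a charge of -0.49 e on O6. The saddle point has a charge of 0.19 e on C4 at the transition state, beside a charge of -0.48 e on O6.

Where does this structure lie between the two ends? This is an early transition state, and along the path the bonds change in one stage.

That leaves the energies. Here is the convention for them: the level is ωB97M-V/def2-TZVP//B3LYP-D3(BJ)/def2-SVP in the gas phase and the energies are given in electronic energy, unless something else is named; a barrier is counted from the reactant at its lowest located minimum.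

How high is the climb? The calculation gives a 5.2 kcal/mol barrier in electronic energy above the reactant at its lowest located minimum at ωB97M-V/def2-TZVP//B3LYP-D3(BJ)/def2-SVP in the gas phase.

And where does the step end? The ring closure comes out with a reaction energy in electronic energy between the separate, relaxed molecules of the two sides at ωB97M-V/def2-TZVP//B3LYP-D3(BJ)/def2-SVP in the gas phase that comes to -40.1 kcal/mol.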